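Bonds to make and break in `[H]/N=[C:6](\[NH2:3])[C:8](N)(N)/[C:1](N)=N/[H]>>N=[C:6]=[C:8](N)N.N=[C:1](N)[NH2:3]`: C1-N3 has to form, C8-C1 and C6-N3 have to break. What changes in this step is this: a carbon-nitrogen bond forms, a carbon-carbon bond breaks, a carbon-nitrogen bond breaks and a carbon-carbon single bond becomes a double bond; the class of this step holds steps that start from one molecule, taken from two public data sets and computed anew, that share one pattern of such changes with it. Membership goes by the changing bonds and by which of them share an atom, not by what else the molecule bears; the largest member has 10 non-hydrogen atoms.

Reactant `[H]/N=[C:6](\[NH2:3])[C:8](N)(N)/[C:1](N)=N/[H]`: an open chain around C8, a saturated carbon that carries two amino groups and has C6 and C1 as its other two neighbours. C6 and C1 are both amidine carbons, each with an imine nitrogen and an amino nitrogen; on C6 that amino nitrogen is N3, the one nitrogen that changes partners. N3 starts out on C6 and has no bond to C1 in the drawing. Note to self: one molecule in, two out. At the saddle point the reacting atoms C1, N3, C6 and C8 form a ring of four atoms. Product side: `N=[C:6]=[C:8](N)N` is a ketenimine. C8-C6 rises to a double bond, C6 now bears just its imine nitrogen besides C8, and C8 bears its two amino groups. `N=[C:1](N)[NH2:3]` is guanidine: C1, cut off from C8, now bears three nitrogens, N3 among them.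

On geometries from B3LYP-D3(BJ)/def2-SVP throughout: electronic energies in the gas phase, with barriers from the minimum at the reactant end of the path. This step's barrier is 83.3 kcal/mol at B3LYP/def2-SVP and 82.5 kcal/mol at B3LYP-D3(BJ)/def2-SVP: it moves by -0.8 kcal/mol. That move has a median of -0.5 kcal/mol in its class (419 steps computed alike) and runs from -1.5 kcal/mol to +0.1 kcal/mol in eight of ten: this step lies inside that span. A small median move, -0.5 kcal/mol: the allowance is what to mind; what carries over to a next step computed alike is the barrier at B3LYP/def2-SVP plus the class's median, with an allowance of 1.0 kcal/mol, as an estimate of the barrier at B3LYP-D3(BJ)/def2-SVP: the sum lay that near in eight of ten or more of the steps counted. Taken as it is, this step's barrier at B3LYP/def2-SVP misses the one at B3LYP-D3(BJ)/def2-SVP by 0.8 kcal/mol; with the median added it reads 82.8 kcal/mol and misses by 0.3 kcal/mol: within the allowance. This step is itself among the 419 steps counted.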